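`CC(=O)OC[C:3]1=[C:7](C)[CH2:8][S:5](=O)(=O)[CH2:6]1>>CC(=O)OC[C:3]([C:7](C)=[CH2:8])=[CH2:6].O=[S:5]=O`

`COC(=O)[C:3]1=[C:7](C)[CH2:8][S:5](=O)(=O)[CH2:6]1>>COC(=O)[C:3]([C:7](C)=[CH2:8])=[CH2:6].O=[S:5]=O`

The two reactions shown share their class: either one, taken from left to right as drawn, is a cheletropic loss of sulfur dioxide from a 3-sulfolene to a diene.

On the left-hand side of both reactions stands a single molecule, a five-membered ring built from C3, C7, C8, S5 and C6, in which S5 bears two oxygen atoms, C7-C3 is drawn as a double bond and C7 carries a methyl group. On the right-hand side of both stand two molecules: sulfur dioxide, made up of S5 and its two oxygen atoms, and an open-chain diene with the carbon sequence C8, C7, C3, C6. In both reactions two bonds break, C8-S5 and C6-S5, and the ring is gone. C8-C7 rises to a double bond, C3-C6 rises to a double bond, and C7-C3 drops to a single bond. The one group that is changed stands on C3. The acetoxymethyl member has an acetoxymethyl group there, attached through its methylene carbon; the methoxycarbonyl member has a methoxycarbonyl group, attached through its carbonyl carbon. On each side the group sits directly on an atom whose bonds change, as C3 belongs to both C7-C3 and C3-C6. C3 holds no bond to S5; its neighbour C6 does, on the left-hand side.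

A difference of 1.0 kcal/mol or less is too close to call; above that, the lower reaction energy is the more negative or less positive one; neither kind of energy has structures of its own: structures and harmonic frequencies are those of B3LYP-D3(BJ)/def2-SVP; either member's reaction energy is a difference between the separate, relaxed molecules of the two sides: right-hand side less left-hand side; the four reaction energies are computed at B3LYP-D3(BJ)/def2-SVP for the gas phase; the conditions behind a free energy are an ideal gas at 1 atm for each molecule, and 298.15 K; one molecule ends as two in both reactions: translation and rotation are gained at the cost of vibration, a gain of entropy that the free energy counts and the electronic energy does not.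

The acetoxymethyl member has a reaction energy of 11.6 kcal/mol in electronic energy, the methoxycarbonyl member one of 12.8 kcal/mol; the acetoxymethyl member's reaction energy is the lower of the two, by 1.2 kcal/mol.

In free energy the acetoxymethyl member shows a reaction energy of -5.8 kcal/mol, the methoxycarbonyl member one of -3.3 kcal/mol: a difference of 2.5 kcal/mol, and the acetoxymethyl member lies lower.

The difference, the methoxycarbonyl member's reaction energy less the acetoxymethyl member's, is what a formal exchange would cost or give: the methoxycarbonyl member's reaction forwards together with the acetoxymethyl member's backwards.

The shifts from electronic energy to free energy are -17.4 kcal/mol (the acetoxymethyl member) and -16.1 kcal/mol (the methoxycarbonyl member); with its sign, the difference is +1.2 kcal/mol before and +2.5 kcal/mol after the change, 1.3 kcal/mol apart.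

In this class, where 365 pairs of 285 reactions are counted, a reaction energy shifts by 16.4 kcal/mol in the median, a difference by 0.4 kcal/mol (sizes only); eight in ten differences change by 0.8 kcal/mol at most; 269 pairs can be ranked in electronic energy, and in free energy the ranking is unchanged in 248, reversed in none and lost, as too close, in 21; this pair was itself counted.

Given a further pair from this class, estimate the difference in free energy by the one in electronic energy; eight times out of ten the two lie within 0.8 kcal/mol; the lower member stays the lower in 248 of 269 pairs that can be ranked; one reaction energy alone shifts by 16.4 kcal/mol in the median, at least double the 0.4 kcal/mol of a difference; the counts compare one setting with the other and give no verdict on the harmonic treatment.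

For this pair the rule is off by 1.3 kcal/mol, a miss outside the 0.8 kcal/mol that covers eight pairs in ten; and the acetoxymethyl member keeps the lower reaction energy from electronic energy to free energy.

How often such an estimate holds was counted on some computed cases of the class; for further cases it may hold less often.

With the geometries unchanged, a better level, ωB97M-V/def2-TZVP, gives electronic reaction energies of +19.4 kcal/mol for the acetoxymethyl member and +21.9 kcal/mol for the methoxycarbonyl member. In free energy that makes +2.0 kcal/mol for the acetoxymethyl member and +5.8 kcal/mol for the methoxycarbonyl member, which is uphill, not downhill.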